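Start with the groups on the reacting atoms in `CCC[C:1](=[O:5])[CH:9]=[C:6]=[O:2].C[CH:7]=[O:10]>>CCC[C:1]1=[CH:9][C:6](=[O:2])[O:10][C@@H:7](C)[O:5]1`: C1, the ketone carbon, carries a propyl chain and is joined to C9, which bears one hydrogen and links C1 to C6, the ketene carbon that holds O2, while C7, the aldehyde carbon, carries a methyl group and a hydrogen. As drawn, from left to right, this step is a [4+2] cycloaddition of an alpha-oxoketene with a carbonyl compound to a 1,3-dioxin-4-one. What are the two molecules on the left? `CCC[C:1](=[O:5])[CH:9]=[C:6]=[O:2]` is the ketene, with its ketone oxygen O5 on C1, and `C[CH:7]=[O:10]` is acetaldehyde, with O10 on C7. And on the right? `CCC[C:1]1=[CH:9][C:6](=[O:2])[O:10][C@@H:7](C)[O:5]1` is a single molecule built on a six-membered ring of C1, C9, C6, O10, C7 and O5. Which bonds are new? O5-C7 and C6-O10 form, and they close that ring. Which bonds are gone? As drawn, none breaks outright. C1-O5 drops to a single bond, C9-C6 drops to a single bond, and C7-O10 drops to a single bond, while C1-C9 rises to a double bond. What does C7 hold now? It bears O5, O10, its methyl group and its hydrogen, and it is a stereocentre drawn with one configuration. Each reaction energy is taken between the separate, relaxed molecules of the two sides; the comparison is of electronic energies in the gas phase; one set of geometries, optimised at B3LYP-D3(BJ)/def2-SVP, serves both levels. At B3LYP-D3(BJ)/def2-SVP this step's reaction energy is -34.1 kcal/mol; at B3LYP-D3(BJ)/def2-TZVP it is -26.6 kcal/mol: a shift of +7.5 kcal/mol. Among the 473 steps counted for this class, the median shift is +7.6 kcal/mol, with eight of ten between +6.4 kcal/mol and +9.2 kcal/mol; this step, one of those counted, lies inside that span. For a further step in this class, the reaction energy at B3LYP-D3(BJ)/def2-TZVP is estimated as the one at B3LYP-D3(BJ)/def2-SVP plus 7.6 kcal/mol, with a margin of 1.6 kcal/mol, that span's farthest reach from its median; that margin is on the change of level alone. For this step the rule yields -34.1 kcal/mol plus 7.6 kcal/mol, that is -26.5 kcal/mol; the value computed at B3LYP-D3(BJ)/def2-TZVP is -26.6 kcal/mol, a gap of 0.1 kcal/mol, inside the margin. B3LYP-D3(BJ)/def2-TZVP puts this step's reaction energy too high: on the same geometries ωB97M-V/def2-TZVP gives -32.9 kcal/mol.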